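What all four paths share is the cast and the ring they build. On the board we have the diene `Br[C:1]([CH:4]=[CH2:7])=[CH2:9]` and the dienophile `COC[CH:6]=[S:5]`. The diene has its two double bonds joined through the inner carbons C1 and C4, with a bromine on C1; its outer carbons are C9, joined to C1, and C7, joined to C4. The dienophile has a carbon-sulfur double bond between C6 and S5, and C6 carries a methoxymethyl group. Drawn for one of the four paths, the reaction is `Br[C:1]([CH:4]=[CH2:7])=[CH2:9].COC[CH:6]=[S:5]>>COC[C@@H:6]1[CH2:7][CH:4]=[C:1](Br)[CH2:9][S:5]1`. Every path forms two new bonds, one carbon-carbon and one carbon-sulfur, and at every transition state the reacting atoms form a ring of six. Reading the drawn product, C4-C1 rises to a double bond, C7-C4 drops to a single bond, C1-C9 drops to a single bond, and C6-S5 drops to a single bond.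

Now the fork, which has two parts. The dienophile can join the diene in two senses: C6 bonds to C7 while S5 bonds to C9, or C6 bonds to C9 while S5 bonds to C7. In the drawn product, sulfur then stands on the outer carbon joined to the bromine-bearing C1, or on the outer carbon joined to C4. Each sense comes in an endo and an exo form, with the methoxymethyl group as the reference group. That gives us the endo sulfur near inner substituent path, ending at `COC[C@@H:6]1[CH2:7][CH:4]=[C:1](Br)[CH2:9][S:5]1`; the exo sulfur opposite inner substituent path, ending at `COC[C@@H:6]1[CH2:9][C:1](Br)=[CH:4][CH2:7][S:5]1`; the exo sulfur near inner substituent path, ending at `COC[C@H:6]1[CH2:7][CH:4]=[C:1](Br)[CH2:9][S:5]1`; and the endo sulfur opposite inner substituent path, ending at `COC[C@H:6]1[CH2:9][C:1](Br)=[CH:4][CH2:7][S:5]1`. The two near products have the same connectivity and are drawn as mirror images, and the two opposite products likewise; the hand drawn is arbitrary, since each path gives both enantiomers.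

Three things are open. How far have the new bonds come at each transition state? How high is each barrier? And what sets the four transition states apart?

Let us walk along each path, keeping in mind that bond orders are Wiberg bond orders in the IAO basis and charges are IAO charges, at B3LYP-D3(BJ)/def2-SVP. We begin with sulfur going to C9 in the endo form: on average the two forming bonds stand at 29% of their change in bond order at the transition state of the endo sulfur near inner substituent path, and C7-C6 and C9-S5 are about equally far along at the transition state of the endo sulfur near inner substituent path. We go over to sulfur on C7 in the exo form, where on average the two forming bonds stand at 30% of their change in bond order at the transition state of the exo sulfur opposite inner substituent path, and at the transition state of the exo sulfur opposite inner substituent path, C9-C6 and C7-S5 are about equally far along. Back with sulfur on C9, now exo, on average the two forming bonds stand at 31% of their change in bond order at the transition state of the exo sulfur near inner substituent path, and at the transition state of the exo sulfur near inner substituent path, C9-S5 and C7-C6 are about equally far along. For the remaining path, on average the two forming bonds stand at 28% of their change in bond order at the transition state of the endo sulfur opposite inner substituent path. The transition state is early in all four paths.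

Now the heights of the four saddle points. Unless something else is named, barriers are counted from the separated molecules and given in electronic energy, in the gas phase, at ωB97M-V/def2-TZVP//B3LYP-D3(BJ)/def2-SVP. In rising order of the barrier in electronic energy above the separated molecules at ωB97M-V/def2-TZVP//B3LYP-D3(BJ)/def2-SVP in the gas phase: the endo sulfur opposite inner substituent path, 5.6 kcal/mol; the endo sulfur near inner substituent path, 7.0 kcal/mol; the exo sulfur opposite inner substituent path, 8.7 kcal/mol; the exo sulfur near inner substituent path, 9.8 kcal/mol. The series spans a range of 4.2 kcal/mol between the lowest and the highest value of the barrier in electronic energy above the separated molecules at ωB97M-V/def2-TZVP//B3LYP-D3(BJ)/def2-SVP in the gas phase in the series.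

We set the two endo paths beside each other. The endo sulfur opposite inner substituent path is favoured over the endo sulfur near inner substituent path, of the paths computed, and the barrier in electronic energy above the separated molecules at ωB97M-V/def2-TZVP//B3LYP-D3(BJ)/def2-SVP in the gas phase of the endo sulfur near inner substituent path lies 1.4 kcal/mol above that of the endo sulfur opposite inner substituent path. Within the opposite pair, which differs in endo and exo, the barrier in electronic energy above the separated molecules at ωB97M-V/def2-TZVP//B3LYP-D3(BJ)/def2-SVP in the gas phase of the endo sulfur opposite inner substituent path lies 3.1 kcal/mol below that of the exo sulfur opposite inner substituent path.

What do the products themselves show? In rising order of the reaction energy in electronic energy between the separate, relaxed molecules of the two sides at ωB97M-V/def2-TZVP//B3LYP-D3(BJ)/def2-SVP in the gas phase: the endo sulfur near inner substituent path, -47.3 kcal/mol, and the exo sulfur near inner substituent path, -47.3 kcal/mol, and the endo sulfur opposite inner substituent path, -47.2 kcal/mol, and the exo sulfur opposite inner substituent path, -47.2 kcal/mol, about the same.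

Where, then, do the transition states part? We start with how evenly the two new bonds are forming. In rising order of the synchronicity at the transition state: the endo sulfur opposite inner substituent path, 0.89; the endo sulfur near inner substituent path, 0.95, and the exo sulfur opposite inner substituent path, 0.95, and the exo sulfur near inner substituent path, 0.97, about the same. And what of S5, one atom of the old double bond? In rising order of the charge on S5 at the transition state: the endo sulfur opposite inner substituent path, -0.09 e, and the endo sulfur near inner substituent path, -0.08 e, and the exo sulfur opposite inner substituent path, -0.07 e, about the same; the exo sulfur near inner substituent path, -0.04 e. Its partner C6 is the atom that carries the methoxymethyl group. In rising order of the charge on C6 at the transition state: the exo sulfur near inner substituent path, -0.24 e, and the exo sulfur opposite inner substituent path, -0.23 e, about the same; the endo sulfur near inner substituent path, -0.20 e, and the endo sulfur opposite inner substituent path, -0.20 e, about the same.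

Does the charge on C6 at the transition state go along with the barrier here?

Among the four paths, in every pair that differs in both, the lower barrier in electronic energy above the separated molecules at ωB97M-V/def2-TZVP//B3LYP-D3(BJ)/def2-SVP in the gas phase goes with the less negative charge on C6 at the transition state; in two further pairs the barrier differs though that charge does not.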